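`COC(=O)[C:3]1=[C:7](C=O)[CH2:9][C:2](=[O:6])[CH2:1]1`

The ketone carbon C2 carries O6 and is flanked by two methylene carbons, C1 and C9. C1 is bonded to C3 and C9 to C7, and C3 and C7 are joined by a double bond. C3 bears the methyl ester group and C7 the formyl group. The drawn reactant is a five-membered ring. The step as drawn is `COC(=O)[C:3]1=[C:7](C=O)[CH2:9][C:2](=[O:6])[CH2:1]1>>COC(=O)[C:3]([C:7](C=O)=[CH2:9])=[CH2:1].[C-:2]#[O+:6]`.

As drawn, from left to right, this step is a cheletropic loss of carbon monoxide from a cyclic ketone to a diene.

Reading the two sides against each other, C9-C2 breaks and C1-C2 breaks, and C2 leaves with O6 as carbon monoxide. C9-C7 rises to a double bond, C3-C1 rises to a double bond, C2-O6 rises to a triple bond, and C7-C3 drops to a single bond. C1 and C9 end up as the methylene ends of the diene.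

How high is the saddle point between these structures? And what does the phrase "the barrier" refer to, when one saddle point can be quoted in several kinds of energy?

A convention comes first: barriers are counted from the reactant at its lowest located minimum; unless something else is named they are given in electronic energy, in the gas phase, at ωB97M-V/def2-TZVP//B3LYP-D3(BJ)/def2-SVP. Counted in this way, the step faces a 55.3 kcal/mol barrier in electronic energy above the reactant at its lowest located minimum at ωB97M-V/def2-TZVP//B3LYP-D3(BJ)/def2-SVP in the gas phase. This bare figure opens the series.

Zero-point energy is the first term to enter. With it, the step has a 53.1 kcal/mol barrier in electronic energy with zero-point energy above the reactant at its lowest located minimum at ωB97M-V/def2-TZVP//B3LYP-D3(BJ)/def2-SVP in the gas phase. Expressed as a shift, going from electronic energy to electronic energy with zero-point energy at B3LYP-D3(BJ)/def2-SVP in the gas phase lowers the barrier, counted from the reactant at its lowest located minimum, by 2.2 kcal/mol.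

The enthalpy of activation is the enthalpy difference between the saddle point and the reactant, which is the electronic energy difference with the zero-point and thermal terms included. For this quantity the calculation has a 53.4 kcal/mol barrier in enthalpy above the reactant at its lowest located minimum at ωB97M-V/def2-TZVP//B3LYP-D3(BJ)/def2-SVP in the gas phase. As a shift, going from electronic energy to enthalpy at B3LYP-D3(BJ)/def2-SVP in the gas phase lowers the barrier, counted from the reactant at its lowest located minimum, by 1.9 kcal/mol.

Free energy comes next, and the low modes are at first treated like all the others. The step then carries a 52.9 kcal/mol barrier in free energy (harmonic, 1 atm) above the reactant at its lowest located minimum at ωB97M-V/def2-TZVP//B3LYP-D3(BJ)/def2-SVP in the gas phase. As a shift, going from electronic energy to free energy (harmonic, 1 atm) at B3LYP-D3(BJ)/def2-SVP in the gas phase lowers the barrier, counted from the reactant at its lowest located minimum, by 2.4 kcal/mol.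

What becomes of this figure when the low modes are handled separately? The computed value is a 53.0 kcal/mol barrier in free energy (low modes after Grimme, 1 atm) above the reactant at its lowest located minimum at ωB97M-V/def2-TZVP//B3LYP-D3(BJ)/def2-SVP in the gas phase.

The standard state is the last setting to vary, and it can be changed in both treatments. The harmonic treatment then yields a 52.9 kcal/mol barrier in free energy (harmonic, 1 M) above the reactant at its lowest located minimum at ωB97M-V/def2-TZVP//B3LYP-D3(BJ)/def2-SVP in the gas phase. With the low modes after Grimme, the step has a 53.0 kcal/mol barrier in free energy (low modes after Grimme, 1 M) above the reactant at its lowest located minimum at ωB97M-V/def2-TZVP//B3LYP-D3(BJ)/def2-SVP in the gas phase.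

Where does the step lead? Its far end holds the diene `C=C(C=O)C(=C)C(=O)OC` and carbon monoxide `[C-]#[O+]`.

The calculation has a reaction energy in electronic energy between the minima at the two ends of the path at ωB97M-V/def2-TZVP//B3LYP-D3(BJ)/def2-SVP in the gas phase that comes to 25.9 kcal/mol.

The geometry optimisation has a reaction energy in electronic energy between the minima at the two ends of the path at B3LYP-D3(BJ)/def2-SVP in the gas phase that comes to 31.5 kcal/mol.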